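`COCc1ccccc1-[c:5]1[n:6][n:4][n:1](C)[n:9]1`

Let us take this slowly and read the board as drawn. The ring has five members, one carbon and four nitrogens. C5 carries the aryl ring, and the ring position next to that attachment bears the methoxymethyl group. N1 carries the methyl group. N9 stands between C5 and N1, and N6 and N4 make up the other side of the ring. Here is the step we want to think through: `COCc1ccccc1-[c:5]1[n:6][n:4][n:1](C)[n:9]1>>COCc1ccccc1[C:5]#[N+:9][N-:1]C.[N:6]#[N:4]`. Two bonds break, C5-N6 and N1-N4. N6 and N4 leave the ring as dinitrogen, and C5, N9 and N1 stay joined in a chain.

The step drawn here, read from left to right, is a loss of dinitrogen from a 2,5-disubstituted tetrazole to a nitrile imine.

From these structures, what would one expect? The forecaster reasoned that N1-N4 would stretch first because nitrogen-nitrogen single bonds should be weak, and that C5-N6 would follow because conjugation with the aryl ring should reinforce it. The forecaster expected a single transition state with no intermediate, so that the path would run in one stage. The forecaster argued that the height of the barrier should come from the two bonds to be broken and from a nitrile imine of high energy. The forecaster assumed a step close to balance in energy, and it reasoned that the transition state should be central, with both bonds partly stretched.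

Now we walk the path, and energies are given in electronic energy at B3LYP-D3(BJ)/def2-SVP in the gas phase, unless something else is named, and a barrier is counted from the minimum at the reactant end of the path. For the bonds, by bond order is meant the Wiberg bond order in the IAO basis. We keep our eyes on C5-N6 and N1-N4. At 2% of the stretch of the path in which the bonds change the electronic energy at B3LYP-D3(BJ)/def2-SVP in the gas phase is 8.2 kcal/mol above the minimum at the reactant end of the path, with C5-N6 at 1.38 Å (bond order 1.27), N1-N4 at 1.42 Å (1.19).

Where does the transition state lie? The transition state comes at 55% of the stretch of the path in which the bonds change.

What do C5-N6 and N1-N4 look like at that saddle point? At 55% of the stretch of the path in which the bonds change the electronic energy at B3LYP-D3(BJ)/def2-SVP in the gas phase is 42.2 kcal/mol above the minimum at the reactant end of the path, with C5-N6 at 1.82 Å (bond order 0.52), N1-N4 at 2.13 Å (0.34).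

For the position of the saddle point on the way, the blind forecast that the transition state would be central does not hold: the two breaking bonds have made 68% of their change in bond order at the transition state, on average: by that measure (under 40% early, over 60% late) it is late; where it lies on the way, in per cent of the stretch, is another measure.

How high is the climb? The calculation gives a 50.3 kcal/mol barrier in electronic energy above the minimum at the reactant end of the path at ωB97M-V/def2-TZVP//B3LYP-D3(BJ)/def2-SVP in the gas phase. The path's own profile has a 42.2 kcal/mol barrier in electronic energy above the minimum at the reactant end of the path at B3LYP-D3(BJ)/def2-SVP in the gas phase. The blind forecast of 42.0 kcal/mol for the barrier in electronic energy above the minimum at the reactant end of the path at B3LYP-D3(BJ)/def2-SVP in the gas phase came out 0.2 kcal/mol too low, which counts as a hit.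

How many stages does the path have? The blind forecast that the path would run in one stage holds: the path has a single stage.

In what order do N1-N4 and C5-N6 change? The forecast that N1-N4 would change before C5-N6 along the path has the numbers leaning for it: they put N1-N4 ahead at the transition state, though not by enough on every measure for a firm call.

Let us look once more at C5-N6 and N1-N4 on the far side of the saddle point. At 73% of the stretch of the path in which the bonds change the electronic energy at B3LYP-D3(BJ)/def2-SVP in the gas phase is 37.7 kcal/mol above the minimum at the reactant end of the path, with C5-N6 at 2.10 Å (bond order 0.22), N1-N4 at 2.30 Å (0.18).

At 73% of that stretch the path is not yet at its end: the energy there lies 16.7 kcal/mol above the minimum at the product end of the path. For the whole step we have a reaction energy in electronic energy between the minima at the two ends of the path at B3LYP-D3(BJ)/def2-SVP in the gas phase that comes to 21.0 kcal/mol. In electronic energy at this level, the step lies further uphill than the near balance that the forecaster assumed.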